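The 3-furyl member is drawn as `CC(C)/[CH:6]=[S+:5]/[O-:9].c1cc([CH:1]=[CH2:3])co1>>CC(C)[C@H:6]1[S:5][O:9][C@H:1](c2ccoc2)[CH2:3]1`, and the cyclopropyl member as `CC(C)/[CH:6]=[S+:5]/[O-:9].C1CC1[CH:1]=[CH2:3]>>CC(C)[C@H:6]1[S:5][O:9][C@H:1](C2CC2)[CH2:3]1`. One class holds both reactions shown: taken from left to right as drawn, either one is a 1,3-dipolar cycloaddition of a sulfine (a thiocarbonyl oxide) to an alkene.

The single change between the two reactions is the group on C1: the 3-furyl member carries a 3-furyl group there, a furan ring bonded through a ring carbon, and the cyclopropyl member carries a cyclopropyl group, a three-membered carbon ring. On the left-hand side of each reaction stand two molecules. One is the same sulfine in both members, `CC(C)/[CH:6]=[S+:5]/[O-:9]`: C6 bears an isopropyl group and a hydrogen and is double-bonded to S5, which bears a positive formal charge, and S5 is bonded to O9, which bears a negative formal charge. The other is an alkene, `[CH2:3]=[CH:1]c1ccoc1` in the 3-furyl member and `[CH2:3]=[CH:1]C1CC1` in the cyclopropyl member, with a double bond between C1 and the terminal methylene carbon C3. On the right-hand side stands one molecule in each member, with a ring of five atoms: C6, S5, O9, C1 and C3. The right-hand side has two bonds that the left-hand side lacks: C6-C3 and O9-C1. C6-S5 drops to a single bond, C3-C1 drops to a single bond, and the formal charges on S5 and O9 are gone. The changed group sits on C1 on both sides, directly on an atom whose bonds change: an alkene carbon on the left, and on the right a ring carbon bonded to O9 and C3.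

At neither level is a structure relaxed again: reactants and products stand as optimised at B3LYP-D3(BJ)/def2-SVP; lower means more negative or less positive, and a lower member is named only where the two differ by more than 1.0 kcal/mol; both reaction energies are defined alike: the difference between the separate, relaxed molecules of the two sides, with the left-hand side subtracted; what is compared throughout is the electronic reaction energy in the gas phase. At B3LYP-D3(BJ)/def2-SVP, -42.0 kcal/mol is computed as the reaction energy of the 3-furyl member, -45.3 kcal/mol as that of the cyclopropyl member: the cyclopropyl member is lower in reaction energy by 3.3 kcal/mol. At B3LYP-D3(BJ)/def2-TZVP the reaction energy of the 3-furyl member is -23.3 kcal/mol and that of the cyclopropyl member -27.3 kcal/mol: the cyclopropyl member is lower in reaction energy by 4.0 kcal/mol. Run the cyclopropyl member's reaction forwards and the 3-furyl member's backwards, on paper: the energy of that exchange is the cyclopropyl member's reaction energy less the 3-furyl member's. On going from B3LYP-D3(BJ)/def2-SVP to B3LYP-D3(BJ)/def2-TZVP the reaction energy of the 3-furyl member shifts by +18.7 kcal/mol, the one of the cyclopropyl member by +18.0 kcal/mol; with its sign, the difference is -3.3 kcal/mol before and -4.0 kcal/mol after the change, 0.7 kcal/mol apart. The count for this class covers 480 pairs built from 376 reactions: a reaction energy shifts by 18.3 kcal/mol in the median, a difference by 0.6 kcal/mol (sizes only); eight in ten differences change by 1.5 kcal/mol at most; of 374 pairs with a lower member at B3LYP-D3(BJ)/def2-SVP, that member is still the lower at B3LYP-D3(BJ)/def2-TZVP in 329, the other one in 2, and the call is too close in 43; that count includes this pair. Looking ahead to the next pair of this class, the difference at B3LYP-D3(BJ)/def2-SVP is kept as the estimate at B3LYP-D3(BJ)/def2-TZVP, with 1.5 kcal/mol either way covering eight cases out of ten; of the 374 ranked pairs the ranking survives in 329; the 0.6 kcal/mol of a difference compares with 18.3 kcal/mol for a reaction energy on its own: at least double; whether either level is right in itself, these counts do not say. Held against that rule, this pair's difference changes by 0.7 kcal/mol, within the rule's 1.5 kcal/mol; the ranking is the same both times: the cyclopropyl member lies lower at B3LYP-D3(BJ)/def2-SVP and at B3LYP-D3(BJ)/def2-TZVP.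

How often such an estimate holds was counted on some computed cases of the class; for further cases it may hold less often.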